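Look at the groups around the reacting atoms as drawn: `O=CC[S:7][O:1][CH2:5][C:9]#[CH:8]>>O=CC[S@@:7]([CH:8]=[C:9]=[CH2:5])=[O:1]`. As drawn, from left to right, this step is a [2,3]-sigmatropic rearrangement of a propargylic sulfenate to an allenyl sulfoxide.

What sits at the reacting atoms on the left, in the sulfenate? Sulfur S7 is bonded to O1 and to a methylene carbon that carries the aldehyde group. O1 is bonded to the methylene carbon C5, and C5 is joined to C9, the internal carbon of a terminal alkyne; the terminal carbon, C8, bears one hydrogen. And on the right? The sulfoxide has S7 bonded to that same methylene carbon, to O1 and to C8, while C8, C9 and C5 make up an allene, with one hydrogen on C8 and two on C5. Which bonds are new, and which are gone? C8-S7 forms and C5-O1 breaks. O1-S7 rises to a double bond, and C9-C5 rises to a double bond. C8-C9, a triple bond on the left, is a double bond on the right.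

Each reaction energy is taken between the reactant and the product, each at its lowest located minimum; the geometries come from B3LYP-D3(BJ)/def2-SVP and stay the same at both levels; electronic energies in the gas phase are used throughout. From B3LYP-D3(BJ)/def2-SVP to B3LYP-D3(BJ)/def2-TZVP this step's reaction energy goes from 5.2 kcal/mol to -6.5 kcal/mol; that is a shift of -11.7 kcal/mol; so the reaction energy changes sign with the level. For this class (89 counted steps), shifts run from -12.8 kcal/mol to -11.3 kcal/mol in eight cases of ten, with a median of -11.8 kcal/mol; among those counted, this step lies inside that span. For a further step of this class, take 11.8 kcal/mol off its reaction energy at B3LYP-D3(BJ)/def2-SVP to estimate the one at B3LYP-D3(BJ)/def2-TZVP, allowing 1.0 kcal/mol (how far that span reaches from its median); the margin is on the shift between the two levels alone, not on how accurate either level is. For this step the rule yields 5.2 kcal/mol less 11.8 kcal/mol, that is -6.6 kcal/mol; the calculation at B3LYP-D3(BJ)/def2-TZVP has -6.5 kcal/mol, 0.1 kcal/mol away, inside the margin.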